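Bonds in `N#C[C:5]1=[C:2](c2cccc(Cl)c2)[C@H:9]2O[C@@H:6]1[CH:1]=[CH:3]2>>N#C[c:5]1[c:2](-c2cccc(Cl)c2)[cH:9]o[cH:6]1.[CH:3]#[CH:1]`: C9-C3 and C6-C1 are the ones to break, and no pair of atoms gets a bond it lacked. As drawn, from left to right, this step is a retro-Diels-Alder loss of an alkyne from a 7-oxanorbornadiene to a furan. Left side, one molecule, `N#C[C:5]1=[C:2](c2cccc(Cl)c2)[C@@H:9]2[CH:3]=[CH:1][C@H:6]1O2`: a bicycle whose ring-junction carbons are C9 and C6. Three bridges link those two carbons: the lone oxygen, the C2-C5 double bond and the C1-C3 double bond. C9 is bonded to C2 and C3 besides the oxygen, and C6 to C5 and C1 besides the oxygen. Each of C9, C6, C1 and C3 carries one hydrogen. C2 bears the aryl group, a phenyl ring with chlorine meta to the point of attachment, and C5 bears the cyano group. The two ends of the bicycle differ as drawn: C9 has the aryl-bearing carbon as its neighbour, C6 the cyano-bearing one. Right side, two molecules. `N#C[c:5]1[cH:6]o[cH:9][c:2]1-c1cccc(Cl)c1` is the furan, a five-membered ring with one oxygen, carrying the cyano group and the chlorophenyl group on adjacent carbons. `[CH:3]#[CH:1]` is acetylene, the two-carbon bridge set free. In the furan, drawn with alternating bonds, C2-C5 drops to a single bond, while C9-C2 and C5-C6 each rise to a double bond. In acetylene, C1-C3 becomes a triple bond, with one hydrogen on each carbon. Both levels are run on one set of geometries, from B3LYP-D3(BJ)/def2-SVP; by reaction energy is meant the difference between the separate, relaxed molecules of the two sides; the energies are electronic, in the gas phase. For this step the calculation gives a reaction energy of 15.6 kcal/mol at M06-2X/def2-TZVP and of 19.3 kcal/mol at ωB97M-V/def2-TZVP: a shift of +3.7 kcal/mol. In this class, with 242 steps counted, the shift has its median at +4.5 kcal/mol; +3.7 kcal/mol to +5.5 kcal/mol holds eight of ten; this step is among those counted and lies at the lower end of that span. For a further step of this class, the reaction energy at ωB97M-V/def2-TZVP is estimated as the one at M06-2X/def2-TZVP plus 4.5 kcal/mol; the margin is 1.0 kcal/mol (how far the span above reaches from its median); that margin is on the change of level alone. On this step: 15.6 kcal/mol plus 4.5 kcal/mol gives 20.1 kcal/mol, against 19.3 kcal/mol at ωB97M-V/def2-TZVP, 0.8 kcal/mol away, inside the margin.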